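`C/[N:7]=[N+:8](\C)[N-:4]C(=O)C(F)(F)F.c1ccc([C:3]#[CH:2])nc1`

The two reactions share one dipole, `C/[N:7]=[N+:8](\C)[N-:4]C(=O)C(F)(F)F`, a chain of three nitrogen atoms. Its end atom N7 bears a methyl group and is joined by a double bond to N8, which bears the second methyl group and a formal positive charge. The other end atom, N4, bears the formal negative charge and the trifluoroacetyl group. The partner is a terminal alkyne in both cases: C2 carries the hydrogen, and C3 carries the group that varies, a 2-pyridyl ring in `[CH:2]#[C:3]c1ccccn1` and an isopropyl group in `[CH:2]#[C:3]C(C)C`. Two bonds form, N7-C3 and N4-C2, and a five-membered ring closes. N7-N8 drops to a single bond, and C2-C3 drops from a triple to a double bond. The one change sits directly on C3, an atom that gains a bond.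

The forecaster reasoned that the 2-pyridyl ring would extend the pi system of the alkyne and lower its empty orbital. It reasoned that the filled orbital of the dipole should then mix more strongly with that orbital. The forecaster expected the isopropyl group to release electrons weakly and to leave the alkyne a poorer partner for the dipole. The forecaster concluded that the 2-pyridyl alkyne should have the lower barrier. The forecaster judged that the electronic effect would be moderate for a neutral dipole and guessed a figure for the gap. Unless something else is named, an energy here is an electronic energy at ωB97M-V/def2-TZVP on geometries from B3LYP-D3(BJ)/def2-SVP in the gas phase, and a barrier is counted from the separated molecules. The blind forecast that the 2-pyridyl member would have the lower barrier holds: the barrier in electronic energy above the separated molecules at ωB97M-V/def2-TZVP//B3LYP-D3(BJ)/def2-SVP in the gas phase for the isopropyl member, 12.5 kcal/mol, is higher than that for the 2-pyridyl member, 8.9 kcal/mol. Turning to the size of the gap, the blind forecast of 3.0 kcal/mol for the gap by which the 2-pyridyl member would lie below the other, both barriers taken in electronic energy above the separated molecules at ωB97M-V/def2-TZVP//B3LYP-D3(BJ)/def2-SVP in the gas phase, came out 0.6 kcal/mol too small, which counts as a hit. Member against member, the barrier in electronic energy above the separated molecules at ωB97M-V/def2-TZVP//B3LYP-D3(BJ)/def2-SVP in the gas phase of the 2-pyridyl member lies 3.6 kcal/mol below that of the isopropyl member. A second pair of barriers comes from the geometries themselves: the barrier in electronic energy above the separated molecules at B3LYP-D3(BJ)/def2-SVP in the gas phase for the 2-pyridyl member, 2.3 kcal/mol, is lower than that for the isopropyl member, 5.8 kcal/mol.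

Each member has a transition state in which the reacting atoms form a ring of five atoms. The group stands on C3, and the bond to ask about next is N7-C3. In the optimised structures, N7-C3 at the transition state of the isopropyl member, 2.15 Å, is shorter than that bond at the transition state of the 2-pyridyl member, 2.26 Å. At the unsubstituted end of the alkyne, N4-C2 at the transition state of the isopropyl member, 2.15 Å, is longer than that bond at the transition state of the 2-pyridyl member, 2.03 Å. Progress along the bonds needs a measure: by bond order is meant the Wiberg bond order in the IAO basis, at B3LYP-D3(BJ)/def2-SVP. The mean share of their change in bond order that the two forming bonds have made at the transition state of the isopropyl member, 31%, and that at the transition state of the 2-pyridyl member, 31%, are about the same. Within the isopropyl member, N7-C3 and N4-C2 are about equally far along at the transition state of the isopropyl member. As a measure of evenness, the synchronicity at the transition state of the 2-pyridyl member, 0.87, is smaller than that at the transition state of the isopropyl member, 0.98. On the position along the path, the transition state is early in both members.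

The step ends in the five-membered ring of the product, `C[N:7]1[C:3](c2ccccn2)=[CH:2][N:4](C(=O)C(F)(F)F)[N:8]1C` for the 2-pyridyl member and `CC(C)[C:3]1=[CH:2][N:4](C(=O)C(F)(F)F)[N:8](C)[N:7]1C` for the isopropyl member. Across the whole step, the reaction energy in electronic energy between the separate, relaxed molecules of the two sides at ωB97M-V/def2-TZVP//B3LYP-D3(BJ)/def2-SVP in the gas phase for the isopropyl member, -61.8 kcal/mol, is higher than that for the 2-pyridyl member, -65.4 kcal/mol. Which distance at the transition state goes along with the barrier in this pair? In this pair the lower barrier in electronic energy above the separated molecules at ωB97M-V/def2-TZVP//B3LYP-D3(BJ)/def2-SVP in the gas phase goes with the shorter N4-C2 distance at the transition state.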